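Start from the drawing. Methyl case: `C[N:1]=[N+:6]=[N-:7].COCC[C:5]#[CH:4]>>COCC[c:5]1[n:1](C)[n:6][n:7][cH:4]1`. Allyl case: `C=CC[N:1]=[N+:6]=[N-:7].COCC[C:5]#[CH:4]>>C=CC[n:1]1[n:6][n:7][cH:4][c:5]1CCOC`. The two azides are `C[N:1]=[N+:6]=[N-:7]` and `C=CC[N:1]=[N+:6]=[N-:7]`, and the partner in both is the same terminal alkyne, `[CH:4]#[C:5]CCOC`. On the alkyne side, C5 carries the methoxyethyl chain and C4 carries only its hydrogen. On the azide side, N1 carries the varied group, N6 is the central nitrogen and N7 is the bare end. Two bonds form, N1-C5 and N7-C4, so a ring of five atoms closes: N1, N6, N7, C4 and C5. That ring is drawn in the products `COCCc1cnnn1C` and `C=CCn1nncc1CCOC`.

The one change therefore sits right on a reacting atom: N1 gains a bond to C5, and the varied group hangs on that same nitrogen. In both members the atom attached to N1 is a saturated carbon. In the methyl member that carbon bears three hydrogens. In the allyl member it is a methylene, and the double bond starts at the next carbon out.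

The forecaster reasoned that neither group would conjugate with the azide. The forecaster thought that the methylene would insulate the allyl double bond. It expected the electronic activation of the azide to be close to identical in both members. The forecaster expected the greater size of the allyl group to matter slightly near the chain on C5, and it expected a small attractive contact with that chain to offset this. The forecaster concluded that the two barriers would be essentially the same, with only a slight gap between them.

Energies now. Unless something else is named, an energy here is an electronic energy at ωB97M-V/def2-TZVP on geometries from B3LYP-D3(BJ)/def2-SVP in the gas phase and a barrier is counted from the separated molecules. The blind forecast that the two barriers would come out about the same does not hold: the barrier in electronic energy above the separated molecules at ωB97M-V/def2-TZVP//B3LYP-D3(BJ)/def2-SVP in the gas phase for the allyl member, 19.8 kcal/mol, is lower than that for the methyl member, 22.3 kcal/mol. The size of the gap next: the blind forecast of 0.5 kcal/mol for the gap between the two barriers in electronic energy above the separated molecules at ωB97M-V/def2-TZVP//B3LYP-D3(BJ)/def2-SVP in the gas phase came out 2.0 kcal/mol too small. Read from one member to the other, the barrier in electronic energy above the separated molecules at ωB97M-V/def2-TZVP//B3LYP-D3(BJ)/def2-SVP in the gas phase of the allyl member lies 2.5 kcal/mol below that of the methyl member.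

Next, the transition states, one bond at a time. The group stands on N1. The bond to ask about is N1-C5, then N7-C4. By bond order is meant the Wiberg bond order in the IAO basis, at B3LYP-D3(BJ)/def2-SVP. At the transition state of the methyl member, N7-C4 and N1-C5 are about equally far along; N7-C4 and N1-C5 are about equally far along at the transition state of the allyl member. Setting the two members bond by bond, the two members are about the same in the mean share of their change in bond order that the two forming bonds have made, the share of its change in bond order that N1-C5 has made, the share of its change in bond order that N7-C4 has made and the synchronicity, all at the transition state. As for the place on the path, the transition state is early in both members.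

At the end of the step stand the two rings, and the reaction energy in electronic energy between the separate, relaxed molecules of the two sides at ωB97M-V/def2-TZVP//B3LYP-D3(BJ)/def2-SVP in the gas phase for the methyl member, -76.4 kcal/mol, is lower than that for the allyl member, -74.9 kcal/mol. Finally, the two barriers from the method that gave the geometries: the barrier in electronic energy above the separated molecules at B3LYP-D3(BJ)/def2-SVP in the gas phase for the allyl member, 13.2 kcal/mol, is lower than that for the methyl member, 15.9 kcal/mol.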